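`CC[CH:9]=[C:6]=O.FC=[C:5]=[O:4]`

Two new bonds have to be made here: C9-C5 forms and C6-O4 forms. As drawn, nothing is cut outright. Instead, C9-C6 drops to a single bond and C5-O4 drops to a single bond.

These atoms come from two small molecules of the same build, each a chain of carbon, carbon and oxygen joined by two double bonds in a row. One of them is `CC[CH:9]=[C:6]=O`. Its end carbon, C9, carries an ethyl group and a hydrogen, and its middle carbon, C6, carries an oxygen that has no label. The other is `FC=[C:5]=[O:4]`. Here the middle carbon is C5, the oxygen is O4, and the end carbon, which has no label, carries a fluorine and a hydrogen. Each molecule therefore brings one group besides hydrogen. The ethyl group stands directly on a reacting atom, C9, while the fluorine stands one atom away from a reacting atom, on the neighbour of C5.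

The product is `CC[C@@H:9]1[C:6](=O)[O:4]/[C:5]1=C/F`. Its ring has four members, three carbons and one oxygen. Walking round it, you pass C9, C6, O4 and C5, and then come back to C9. The ethyl group stays on C9, which keeps its hydrogen and is drawn with a defined configuration. C6 keeps its unlabelled oxygen as a carbonyl group and is now the ester carbon of the ring. The double bond from C5 to the carbon bearing the fluorine stays as it was and lies outside the ring, so the fluorine ends up on that outer alkene carbon, beside its hydrogen.

As drawn, this reaction is a [2+2] cycloaddition of two ketenes to a 4-alkylidene beta-lactone (the diketene type); a card of that class is counted over 47 such reactions that we have computed ourselves, each with a path that joins its two ends; all of them pair two ketenes with at most one group each, and have a halogen as their varied group. Energies are electronic energies at ωB97M-V/def2-TZVP//B3LYP-D3(BJ)/def2-SVP in the gas phase; a barrier counts from the separated molecules. Eight of ten barriers of the card lie between 9.3 kcal/mol and 18.6 kcal/mol; the median is 13.7 kcal/mol. The card's test on itself: each member is left out in turn and given the median of the others; the mean absolute error is 2.9 kcal/mol, and 40% of the estimates lie within two kcal/mol. Left out in its turn, this reaction is given 13.8 kcal/mol. The calculation gives a barrier of 8.5 kcal/mol. Among the card's barriers this one lies under the lower end of the span that holds eight of ten. The estimate came out 5.3 kcal/mol too high, a miss larger than the card's mean error of 2.9 kcal/mol. At the saddle point, for C9-C5 eight of ten of the card's reactions have 1.64 Å to 1.92 Å, the card estimates 1.79 Å, and the calculation gives 1.68 Å; for C6-O4 eight of ten of the card's reactions have 2.35 Å to 2.60 Å, the card estimates 2.44 Å, and the calculation gives 2.50 Å. By how far its bonds have changed, this is a central transition state.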